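In `CC(=O)[C@@H:5]1[O:8][CH:4]=[C:3]1C>>CC(=O)/[CH:5]=[C:3](\C)[CH:4]=[O:8]` the bonds that have to change are O8-C5, O8-C4, C3-C5 and C4-C3. As drawn, from left to right, this step is a four-electron ring opening of a 2H-oxete.

The reactant is a four-membered ring of C5, O8, C4 and C3, closed in that sequence, with C3 bonded back to C5. O8 is the ring oxygen, held by single bonds to C5 and to C4. C5 is the saturated ring carbon and a stereocentre: it bears one hydrogen and an acetyl group, attached through the acetyl carbonyl carbon, and a single bond joins it to C3. C4 and C3 are the two alkene carbons of the ring, joined by its one double bond. C4 bears one hydrogen and C3 bears a methyl group. The acetyl and methyl groups lie outside the ring and stand on both sides of the arrow as drawn in the reactant, with their own bonds unchanged.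

One bond breaks: O8-C5, and with it the ring opens. No bond forms between atoms that were unbonded in the reactant. The other three changes are changes of order in bonds already present: O8-C4 rises to a double bond, C3-C5 rises to a double bond, and C4-C3 drops to a single bond.

The product is an open chain. New in it are an aldehyde group at C4 and an alkene between C3 and C5, drawn with the acetyl group on C5 on the same side as the methyl group on C3 and across from the aldehyde group. The stereocentre at C5 is gone. At the saddle point, a carbonyl group is turned s-cis to the reacting double bond beside it.

In this class one molecule passes through the saddle point; level, geometries and harmonic frequencies: B3LYP-D3(BJ)/def2-SVP; an ideal gas, 298.15 K, 1 atm; barriers count from the reactant at its lowest located minimum. From electronic to Gibbs free energy a barrier adds three changes: zero-point energy, thermal enthalpy, and entropy times minus the temperature. 27.0 kcal/mol in electronic energy, 25.3 kcal/mol in free energy: a correction of -1.7 kcal/mol. The entropy term alone comes to -0.1 kcal/mol: a single molecule keeps its translation and nearly all its rotation on the way to the saddle point. 212 reactions of the class are counted: their median correction is -1.9 kcal/mol, and four of five run from -2.6 kcal/mol to -1.0 kcal/mol; here it lies inside that range. Taking 1.9 kcal/mol off the electronic barrier of each of these reactions gave the one in free energy to within 0.9 kcal/mol in at least four cases in five: the margin to keep. Here: 25.1 kcal/mol with the median correction, 25.3 kcal/mol by the calculation: 0.2 kcal/mol apart, inside the margin.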